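Bonds to account for in `C[Se@@:7](=[O:9])[CH2:6]/[CH:2]=[CH:1]/C(F)(F)F>>C[Se:7][O:9][C@H:1](C(F)(F)F)[CH:2]=[CH2:6]`: C1-O9 forms and C6-Se7 breaks.

Reading the reactant: Se7 carries a methyl group, O9 and C6. C6 is a methylene joined to C2, and C2 is double-bonded to C1, the carbon with the trifluoromethyl group. In the drawing of the product, C2-C6 rises to a double bond, C1-C2 drops to a single bond, and Se7-O9 drops to a single bond. So O9 stays on selenium and also ends up on C1, while C6 becomes the terminal carbon of the new alkene. The drawn stereocentre is Se7 in the reactant and C1 in the product.

As drawn, from left to right, this step is a [2,3]-sigmatropic rearrangement of an allylic sulfoxide or selenoxide (the Mislow-Evans type).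

The saddle point and the minima on both sides were optimised at B3LYP-D3(BJ)/def2-SVP. Every other level below is a single point on those structures. At the saddle point, the reacting atoms C1, C2, C6, Se7 and O9 form a ring of five atoms.

Open questions for later me: how high is the barrier at each level? What does the reaction energy come to at each? How large is the shift from the geometry's own level to each of the others, and which way does it go?

Convention for these notes: unless something else is named, barriers are counted from the reactant at its lowest located minimum and given in electronic energy, in the gas phase, at B3LYP-D3(BJ)/def2-SVP.

On the optimised structures, the calculation gives a barrier of 10.6 kcal/mol at B3LYP-D3(BJ)/def2-SVP in the gas phase, in electronic energy, above the reactant at its lowest located minimum. The first single point yields a barrier of 15.3 kcal/mol at M06-2X/6-31G(d)//B3LYP-D3(BJ)/def2-SVP in the gas phase, in electronic energy, above the reactant at its lowest located minimum. The second one yields a barrier of 16.3 kcal/mol at PBE0-D3(BJ)/def2-TZVP//B3LYP-D3(BJ)/def2-SVP in the gas phase, in electronic energy, above the reactant at its lowest located minimum. The third one yields a barrier of 17.0 kcal/mol at ωB97X-D/def2-SVP//B3LYP-D3(BJ)/def2-SVP in the gas phase, in electronic energy, above the reactant at its lowest located minimum.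

Now the reaction energies, for the step through to the product with O9 bonded to C1. The geometry's own level yields a -16.9 kcal/mol reaction energy at B3LYP-D3(BJ)/def2-SVP in the gas phase, in electronic energy, between the reactant and the product, each at its lowest located minimum. Taking the single points in the same sequence, the first one arrives at a -21.9 kcal/mol reaction energy at M06-2X/6-31G(d)//B3LYP-D3(BJ)/def2-SVP in the gas phase, in electronic energy, between the reactant and the product, each at its lowest located minimum. The second one arrives at a -8.7 kcal/mol reaction energy at PBE0-D3(BJ)/def2-TZVP//B3LYP-D3(BJ)/def2-SVP in the gas phase, in electronic energy, between the reactant and the product, each at its lowest located minimum. The third one arrives at a -18.5 kcal/mol reaction energy at ωB97X-D/def2-SVP//B3LYP-D3(BJ)/def2-SVP in the gas phase, in electronic energy, between the reactant and the product, each at its lowest located minimum.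

Now the shifts in the barrier, again in the same sequence of levels. For the first single point, from B3LYP-D3(BJ)/def2-SVP to M06-2X/6-31G(d)//B3LYP-D3(BJ)/def2-SVP the barrier, counted from the reactant at its lowest located minimum, rises by 4.7 kcal/mol; both barriers are in electronic energy in the gas phase. For the second, from B3LYP-D3(BJ)/def2-SVP to PBE0-D3(BJ)/def2-TZVP//B3LYP-D3(BJ)/def2-SVP the barrier, counted from the reactant at its lowest located minimum, rises by 5.7 kcal/mol; both barriers are in electronic energy in the gas phase. For the third, from B3LYP-D3(BJ)/def2-SVP to ωB97X-D/def2-SVP//B3LYP-D3(BJ)/def2-SVP the barrier, counted from the reactant at its lowest located minimum, rises by 6.4 kcal/mol; both barriers are in electronic energy in the gas phase.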